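`Fc1ccccc1[C:5]#[C:6][CH2:8][B:9]1OCCO1.[CH2:4]=[O:2]`

You have two molecules on the left, and the place to begin is the groups at their reacting atoms. C5 carries an aryl ring with fluorine at the ortho position. C6, the other end of the triple bond C5-C6, carries C8, a methylene carbon bonded to boron, B9. Here is the step as drawn: `Fc1ccccc1[C:5]#[C:6][CH2:8][B:9]1OCCO1.[CH2:4]=[O:2]>>Fc1ccccc1[C:5](=[C:6]=[CH2:8])[CH2:4][O:2][B:9]1OCCO1`. The step drawn here, read from left to right, is a propargylboration of an aldehyde, in which the far end of the triple bond takes the carbonyl carbon over a ring of six.

What surrounds the boron? It belongs to a five-membered ring closed by two oxygens and a two-carbon bridge, a cyclic boronate ester. And the partner of this alkyne? It is formaldehyde, with two hydrogens on the carbonyl carbon C4 and O2 as its oxygen.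

What do you find on the right? A single molecule, an allene with C6 as its central carbon, whose boron now carries three oxygens. Which bonds are new? C5-C4 forms, joining the aryl-bearing carbon to the old carbonyl carbon, and B9-O2 forms, placing the boron on the old carbonyl oxygen. Which bond is gone? C8-B9 breaks, and C8 stands as a terminal methylene of the allene. What becomes of the multiple bonds? C6-C8 rises to a double bond, the triple bond C5-C6 becomes a double bond, and O2-C4 drops to a single bond.

For both reaction energies the reactant side's energy is taken off the product side's: a difference between the separate, relaxed molecules of the two sides; throughout this class two molecules become one; energies, geometries and harmonic frequencies alike come from B3LYP-D3(BJ)/def2-SVP, gas phase. This step's reaction energy is -47.7 kcal/mol in electronic energy and -43.5 kcal/mol with zero-point energy: a correction of +4.2 kcal/mol. Every vibration keeps some energy even at absolute zero, its zero-point energy, and the correction is the change of that energy; one molecule made from two has more vibrations than the two had together. Over 30,156 computed steps of every class in which two molecules become one (up to 28 non-hydrogen atoms), the corrections centre on a median of +4.5 kcal/mol, with four in five between +3.4 kcal/mol and +5.6 kcal/mol; a step of an unknown class can go by the rule by the count of molecules: add 4.5 kcal/mol to its electronic reaction energy, with a margin of 1.1 kcal/mol. That margin comes from the classes counted, most of them cycloadditions, and holds less often outside them. In this class by itself 48 steps are counted: a median correction of +3.8 kcal/mol, with four in five from +3.1 kcal/mol to +4.3 kcal/mol; the step told here stands inside that range. For a further step of the class: add 3.8 kcal/mol to its electronic reaction energy to obtain the one with zero-point energy; margin 0.7 kcal/mol (how far that range reaches from its median: at least four in five of the counted steps stay within that margin); it is the correction's spread that the margin measures: how accurate the reaction energy is at this level is another matter. For this step the count of molecules alone leads to -43.2 kcal/mol, the calculation to -43.5 kcal/mol: a gap of 0.3 kcal/mol, inside the count's margin of 1.1 kcal/mol. With the class's median instead, -47.7 kcal/mol plus 3.8 kcal/mol makes -43.9 kcal/mol, 0.4 kcal/mol away from the computed -43.5 kcal/mol, inside the class's margin of 0.7 kcal/mol; the nearer estimate is the one by the count of molecules.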